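`C[C:5](C)=[N+:6]=[N-:7].CS[C:2](C)=[CH2:4]>>CS[C@@:2]1(C)[N:7]=[N:6][C:5](C)(C)[CH2:4]1`

`C[C:5](C)=[N+:6]=[N-:7].C[C:2](C)=[CH2:4]>>C[C:5]1(C)[N:6]=[N:7][C:2](C)(C)[CH2:4]1`

The pair shown is made of two reactions of a single class: from left to right as drawn, a 1,3-dipolar cycloaddition of a diazo compound to an alkene each time.

One group separates the two structures: the methylthio member carries a methylthio group on C2 of its alkene, where the methyl member carries a methyl group. On the left-hand side of each reaction stand two molecules. One is the diazo compound, whose C5 bears two methyl groups and is doubly bonded to N6, which is doubly bonded to the terminal N7; N6 has a formal positive charge and N7 a formal negative charge. The other is an alkene with the double bond C4-C2, in which C4 is a methylene end and C2 bears a methyl group and the varied group. On the right-hand side of each reaction stands one molecule, a five-membered ring of the atoms C2, C4, C5, N6 and N7. In both reactions two bonds form, C5-C4 and N7-C2. C5-N6 drops to a single bond, C4-C2 drops to a single bond, and the formal charges are gone. On both sides the varied group is attached directly to C2, one of the atoms whose bonds change.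

Neither the kind of energy nor the level changes: each number is an electronic reaction energy at B3LYP-D3(BJ)/def2-SVP; one definition serves both members: right-hand side less left-hand side, taken between the separate, relaxed molecules of the two sides; two reaction energies within 1.0 kcal/mol of each other are too close to call; otherwise the more negative one is named as the lower; the four numbers rest on the structures optimised in the gas phase.

The reaction energies in the gas phase are -37.9 kcal/mol (the methylthio member) and -36.2 kcal/mol (the methyl member): a difference of 1.7 kcal/mol, and the methylthio member lies lower.

In a conductor-like polarizable continuum model of acetonitrile the reaction energy of the methylthio member is -38.2 kcal/mol and that of the methyl member -37.8 kcal/mol: a difference of 0.4 kcal/mol, too close to call.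

Run the methyl member's reaction forwards and the methylthio member's backwards, on paper: the energy of that exchange is the methyl member's reaction energy less the methylthio member's.

From the gas phase to the conductor-like model of acetonitrile, -0.3 kcal/mol is the shift of the methylthio member's reaction energy and -1.6 kcal/mol that of the methyl member's; the difference between the two changes by 1.3 kcal/mol, from +1.7 kcal/mol to +0.4 kcal/mol.

From 150 reactions of this class 132 pairs were formed and counted: this change of medium shifts a reaction energy by 1.6 kcal/mol and the difference within a pair by 0.6 kcal/mol, median sizes; in eight pairs out of ten the difference changes by at most 1.3 kcal/mol; 92 pairs can be ranked in the gas phase, and in the conductor-like model of acetonitrile the ranking is unchanged in 84, reversed in none and lost, as too close, in 8; that count includes this pair.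

For one more pair from the class, take the difference as it stands in the gas phase and use that value in the conductor-like model of acetonitrile: eight pairs out of ten stay within 1.3 kcal/mol; in 84 of the 92 ranked pairs the lower member stays the same; for a single reaction energy the median shift is 1.6 kcal/mol, two times the difference's 0.6 kcal/mol or more; agreement between the two settings is counted; the accuracy of the continuum model is a separate matter.

The rule, applied to this pair, misses by 1.3 kcal/mol, within the 1.3 kcal/mol allowed; in the gas phase the lower reaction energy belongs to the methylthio member; in the conductor-like model of acetonitrile the call is too close.

How often such an estimate holds was counted on some computed cases of the class; for further cases it may hold less often.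

The gas-phase reaction energies are better taken from ωB97M-V/def2-TZVP, which on the same geometries gives -44.2 kcal/mol for the methylthio member and -43.8 kcal/mol for the methyl member. By those values the two reaction energies are too close to rank.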